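Begin with what stays the same on both sides of the step: the five-membered ring with three nitrogens, the ethyl group on one of those nitrogens, the methylsulfanyl group on one of its carbons, and the benzene ring attached to its other carbon. Now look at the whole step, an aryl iodide meeting a copper complex: `CCn1c(SC)nnc1-c1cc[c:3]([I:4])cc1.[Cu:1]<-1([N:2]2C(CCC2)=O)<-[n]2ccc(C(C)(C)C)cc2-c2cc(C(C)(C)C)cc[n]21>>[Cu:1]<-1(<-[n]2ccc(C(C)(C)C)cc2-c2cc(cc[n]12)C(C)(C)C)([c:3]1ccc(-c2n(c(SC)nn2)CC)cc1)([N:2]1C(=O)CCC1)[I:4]`. The drawing shows an oxidative addition of an aryl halide to a neutral copper complex. Follow the iodine first: I4 starts on C3 of the benzene ring, across that ring from the carbon that carries the five-membered ring with three nitrogens. The origin of the energies and structures is OrbMol v2, which is a neural network potential.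

What sits on the metal? At the start Cu1 holds di-tert-butylbipyridine and a deprotonated pyrrolidinone. Each pyridine ring carries a tert-butyl group, and a carbon-carbon bond joins the pair. The pyrrolidinone is a five-membered ring with its carbonyl carbon attached to N2, and N2 is the atom on Cu1. Read the end of the drawing too: N2 and both pyridine nitrogens are still on Cu1. Which atoms move? As drawn, Cu1-C3 and Cu1-I4 form while C3-I4 breaks.

The drawing leaves some questions open. Do the partners start as separate molecules? The two molecules make up one complex at the start. Does the iodide already touch the metal? The aryl halide is not yet bound to Cu1 at the start, and its approach is part of the climb. Which spin state holds along the path? All three points were computed with paired spins, as a singlet.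

Now take the shape at each point. How far does the old bond stretch? C3-I4 passes from 2.09 Å in the starting form to 2.44 Å at the top of the barrier and to 3.05 Å in the final form. What of the new bonds? Cu1-C3 is 2.04 Å at the top of the barrier and 1.90 Å in the final form. Cu1-I4 goes from 2.53 Å at the top of the barrier to 2.49 Å in the final form. What happens to the angles at the metal? At the top of the barrier the angle C3-Cu1-I4 is 64°, in the final form 87°. The angle N2-Cu1-C3 is 90° at the top of the barrier and 84° in the final form. And the bond to the pyrrolidinone nitrogen? At the top of the barrier Cu1-N2 is 1.97 Å, in the final form 1.89 Å.

Turn now to the energies. OrbMol v2 aims to copy ωB97M-V/def2-TZVPD, and a small network taught at this level on similar steps corrected the electronic energies. Are vibrations in the count? Zero-point energy is left out of the electronic energies. The zero is the starting minimum, in gas-phase electronic energy. The step demands a climb of 35.2 kcal/mol to the saddle point. One conformer and arrangement of the partners was followed, and a lower one is not ruled out. Where does the step finish? The end lies 29.2 kcal/mol above the start. Standing in that final form, you face a barrier of 6.0 kcal/mol for the way back. One nitrogen of the chelating ligand is held only loosely by copper once this step has ended.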